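`C/[C:1](N)=[C:3](/C)C[C:6](=O)[OH:8]`

The ring of reacting atoms in which the bonds change has four members at the saddle point, C1, C3, C6 and O8, of the step `C/[C:1](N)=[C:3](/C)C[C:6](=O)[OH:8]>>C[C:1](N)([OH:8])[C:3]1(C)C[C:6]1=O`. A class here gathers steps in which the same bonds change; in this step a carbon-carbon bond forms, a carbon-oxygen bond forms, a carbon-oxygen bond breaks and a carbon-carbon double bond becomes a single bond; its fellow members are steps that start from one molecule, from a public data set, recomputed here. Of a structure only the changing bonds, and which of them have an atom in common, decide on membership; 10 non-hydrogen atoms is the largest member's size. The reactant is an open-chain carboxylic acid with a carbon-carbon double bond between C1 and C3. C1 bears a methyl group and an amino group. C3 bears a methyl group and a methylene group, and that methylene group links C3 to the carboxyl carbon C6. As drawn, the two methyl groups stand on opposite sides of the double bond. C6 carries a carbonyl oxygen and the hydroxyl oxygen O8. C6-C3 forms between the carboxyl carbon and the alkene carbon that bears the methylene group. C6-O8 breaks at the carboxyl carbon, and C1-O8 forms at the alkene carbon that bears the amino group. C1-C3 drops to a single bond. The product holds a new three-membered ring of C3, C6 and the methylene carbon, with C6 as its ketone carbon, and C3 is now a ring carbon bearing the methyl group and C1. Outside the ring, C1 is a saturated carbon bearing methyl, amino and hydroxyl groups. In this class one molecule passes through the saddle point; its barriers here are measured from the minimum at the reactant end of the path, at B3LYP-D3(BJ)/def2-SVP, gas phase, on that level's own geometries and harmonic frequencies. A barrier with zero-point energy is the electronic barrier plus the change in the energy that vibrations retain at absolute zero. For this step the calculation gives 70.2 kcal/mol in electronic energy and 68.4 kcal/mol with zero-point energy: its correction is -1.8 kcal/mol. Among 120 steps of this class the correction runs from -3.4 kcal/mol to -1.7 kcal/mol in four cases of five, with -2.5 kcal/mol as its median; the step told here lies inside that range. With 2.5 kcal/mol taken off, the electronic barrier met the barrier with zero-point energy within 0.9 kcal/mol in at least four of five counted steps; the same serves for a further step of the class. 70.2 kcal/mol less 2.5 kcal/mol leaves 67.7 kcal/mol; computed: 68.4 kcal/mol; the gap, 0.7 kcal/mol, lies inside the margin.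

How often such an estimate holds was counted on some computed cases of the class; for further cases it may hold less often.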